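Look first at what sits on the reacting atoms in the step as drawn: `O=C[C@@]1(Cl)C[C@@H:2]2[CH:4]=[CH:7][C@H:1]1[C:9](=O)[O:3]2>>O=[C:9]=[O:3].O=C[C@@]1(Cl)C[CH:2]=[CH:4][CH:7]=[CH:1]1`. C1 carries the carbonyl carbon C9, and its ring neighbour on the side away from C7 bears a chlorine and an aldehyde group. C2 carries the oxygen O3, and it also bonds to a methylene group. C4 and C7 share the double bond of the reactant ring. The carbon ring of the reactant has six members, and a two-atom bridge spans it. C1-C9 breaks and C2-O3 breaks, and the bridge leaves as carbon dioxide. On the ring, C1-C7 rises to a double bond, C4-C2 rises to a double bond, and C7-C4 drops to a single bond; in the departing bridge, C9-O3 rises to a double bond.

As drawn, from left to right, this step is a retro-Diels-Alder loss of carbon dioxide from the bicyclic adduct of a 2-pyrone and an alkene.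

What should you expect from these structures alone? The forecaster pictured one cyclic transition state with no intermediate between the two ends. It reasoned that stretching C2-O3 would give C2 allylic cationic character and let electron density settle on the oxygens. The forecaster argued that breaking C1-C9 would leave carbanion character at C1, and mistakenly held that nothing further would help it, though C1 is allylic just as C2 is. On the forecaster's reasoning, the carbon-oxygen bond should run ahead, with C1-C9 catching up as the carbon dioxide fragment straightens. The forecaster reasoned that two sigma bonds would have to loosen before the new pi bonds could form, and that this would fix the height of the barrier. It expected both bonds to be partly broken at a transition state lying centrally between reactant and product.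

Now turn to the calculation. What follows is electronic energy at B3LYP-D3(BJ)/def2-SVP in the gas phase, with each barrier counted from the minimum at the reactant end of the path, wherever nothing else is named. By bond order is meant the Wiberg bond order in the IAO basis, by charge the IAO charge. The two bonds to watch are C1-C9 and C2-O3. At 24% of the stretch of the path in which the bonds change, the electronic energy at B3LYP-D3(BJ)/def2-SVP in the gas phase is 21.1 kcal/mol above the minimum at the reactant end of the path, with C1-C9 at 1.60 Å (bond order 0.84), C2-O3 at 1.90 Å (0.62).

Where does the transition state lie? The transition state is reached at 51% of the stretch of the path in which the bonds change. The blind forecast that the transition state would be central holds: early or late is judged here by the bond orders: on average the two breaking bonds have come 53% of their way at the transition state (early under 40%, late over 60%), which makes it central; the place on the way, in per cent of the stretch, is a second measure.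

How high is the climb to it? The calculation finds a barrier that comes to 37.3 kcal/mol in electronic energy above the minimum at the reactant end of the path at ωB97M-V/def2-TZVP//B3LYP-D3(BJ)/def2-SVP in the gas phase. On the path's own energies you get a barrier that comes to 30.4 kcal/mol in electronic energy above the minimum at the reactant end of the path at B3LYP-D3(BJ)/def2-SVP in the gas phase. The blind forecast of 32.0 kcal/mol for the barrier in electronic energy above the minimum at the reactant end of the path at B3LYP-D3(BJ)/def2-SVP in the gas phase was 1.6 kcal/mol too high, which counts as a hit.

Do C1-C9 and C2-O3 change together or one after the other? The blind forecast that C2-O3 would change before C1-C9 along the path holds: along the path C2-O3 changes before C1-C9. C2-O3 is half changed at 39% of the stretch of the path in which the bonds change, and C1-C9 is half changed at 59% of that stretch. On the shape of the path, the blind forecast that the path would run in one stage holds: along the path the bonds change in one stage.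

Now read C1-C9 and C2-O3 once more beyond the transition state. At 76% of the stretch of the path in which the bonds change, the electronic energy at B3LYP-D3(BJ)/def2-SVP in the gas phase is 21.6 kcal/mol above the minimum at the reactant end of the path, with C1-C9 at 2.10 Å (bond order 0.24), C2-O3 at 2.36 Å (0.07). The point at 76% of that stretch is not the path's end: its energy stands 34.0 kcal/mol above the minimum at the product end of the path. The step shows a reaction energy of -12.4 kcal/mol in electronic energy between the minima at the two ends of the path at B3LYP-D3(BJ)/def2-SVP in the gas phase.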